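How much does the barrier of this step change from one level of theory to another: `N#Cc1cccc([C:6]#[N+:3][CH2-:5])c1.Fc1cc(F)cc([C:8]#[N:4])c1>>N#Cc1cccc([C:6]2=[N:3][CH2:5][N:4]=[C:8]2c2cc(F)cc(F)c2)c1`?

Two bonds have to be made, C6-C8 and C5-N4, and the drawing shows none that breaks outright. C5 is the methylene end of `[CH2-:5][N+:3]#[C:6]c1cccc(C#N)c1`, bonded to N3, and C6 stands on the other side of N3 and carries the benzene ring. In `[N:4]#[C:8]c1cc(F)cc(F)c1`, C8 and N4 are the two atoms of the cyano group. C8-N4 is drawn triple there and double in `N#Cc1cccc([C:6]2=[N:3][CH2:5][N:4]=[C:8]2c2cc(F)cc(F)c2)c1`, and C6-N3 likewise goes from triple to double. The cyano group of `[CH2-:5][N+:3]#[C:6]c1cccc(C#N)c1` stays as it is. C6, N3, C5, N4 and C8 make up a five-membered ring in the product, and the ring with the two fluorines hangs on C8. As drawn, from left to right, this step is a 1,3-dipolar cycloaddition of a nitrile ylide to a cyano group.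

Your question can be put precisely. The saddle point and the minima on both sides were optimised at one level, B3LYP-D3(BJ)/def2-SVP, and every other level is a single point on those geometries. What is open is this. How high does each level place the saddle point? What reaction energy does each give? And how far does each barrier stand from the one at the geometry's own level?

One convention comes before any number: unless the sentence names something else, read every energy as electronic energy at B3LYP-D3(BJ)/def2-SVP in the gas phase and every barrier as measured from the separated molecules. The calculation gives a 2.8 kcal/mol barrier at B3LYP-D3(BJ)/def2-SVP in the gas phase, in electronic energy, above the separated molecules as our reference. The next single point comes out with a 13.0 kcal/mol barrier at B3LYP/def2-SVP//B3LYP-D3(BJ)/def2-SVP in the gas phase, in electronic energy, above the separated molecules. Then comes a 1.2 kcal/mol barrier at B3LYP-D3(BJ)/6-31G(d)//B3LYP-D3(BJ)/def2-SVP in the gas phase, in electronic energy, above the separated molecules. Its companion number is a 13.5 kcal/mol barrier at B3LYP-D3(BJ)/6-31G(d)//B3LYP-D3(BJ)/def2-SVP in the gas phase, in electronic energy, above the complex of the two partners. Keep basis-set superposition in mind: with a double-zeta basis, partners that sit close use each other's basis functions, so the complex and the saddle point both come out a few kcal/mol too low relative to the separated molecules.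

Let us return to the remaining single points. Next stands a 4.7 kcal/mol barrier at B3LYP-D3(BJ)/def2-TZVP//B3LYP-D3(BJ)/def2-SVP in the gas phase, in electronic energy, above the separated molecules. Another level brings a 5.7 kcal/mol barrier at M06-2X/6-311+G(d,p)//B3LYP-D3(BJ)/def2-SVP in the gas phase, in electronic energy, above the separated molecules. The series of barriers closes with a 6.0 kcal/mol barrier at ωB97M-V/def2-TZVP//B3LYP-D3(BJ)/def2-SVP in the gas phase, in electronic energy, above the separated molecules.

Now look at the two ends of the path, in the same order of levels. The reference here is a reaction energy of -62.1 kcal/mol at B3LYP-D3(BJ)/def2-SVP in the gas phase, in electronic energy, between the separate, relaxed molecules of the two sides. Beside it stands a reaction energy of -53.3 kcal/mol at B3LYP/def2-SVP//B3LYP-D3(BJ)/def2-SVP in the gas phase, in electronic energy, between the separate, relaxed molecules of the two sides. Then comes a reaction energy of -64.4 kcal/mol at B3LYP-D3(BJ)/6-31G(d)//B3LYP-D3(BJ)/def2-SVP in the gas phase, in electronic energy, between the separate, relaxed molecules of the two sides. The next entry is a reaction energy of -56.5 kcal/mol at B3LYP-D3(BJ)/def2-TZVP//B3LYP-D3(BJ)/def2-SVP in the gas phase, in electronic energy, between the separate, relaxed molecules of the two sides. Another single point brings a reaction energy of -63.1 kcal/mol at M06-2X/6-311+G(d,p)//B3LYP-D3(BJ)/def2-SVP in the gas phase, in electronic energy, between the separate, relaxed molecules of the two sides. The series closes with a reaction energy of -65.5 kcal/mol at ωB97M-V/def2-TZVP//B3LYP-D3(BJ)/def2-SVP in the gas phase, in electronic energy, between the separate, relaxed molecules of the two sides.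

That leaves your actual question, the shift of each barrier against the geometry's own level. Taking the levels in the same order, from B3LYP-D3(BJ)/def2-SVP to B3LYP/def2-SVP//B3LYP-D3(BJ)/def2-SVP the barrier, counted from the separated molecules, rises by 10.2 kcal/mol; both barriers are in electronic energy in the gas phase. Next, from B3LYP-D3(BJ)/def2-SVP to B3LYP-D3(BJ)/6-31G(d)//B3LYP-D3(BJ)/def2-SVP the barrier, counted from the separated molecules, falls by 1.6 kcal/mol; both barriers are in electronic energy in the gas phase. For the following level, from B3LYP-D3(BJ)/def2-SVP to B3LYP-D3(BJ)/def2-TZVP//B3LYP-D3(BJ)/def2-SVP the barrier, counted from the separated molecules, rises by 1.9 kcal/mol; both barriers are in electronic energy in the gas phase. Then, from B3LYP-D3(BJ)/def2-SVP to M06-2X/6-311+G(d,p)//B3LYP-D3(BJ)/def2-SVP the barrier, counted from the separated molecules, rises by 2.9 kcal/mol; both barriers are in electronic energy in the gas phase. Finally, from B3LYP-D3(BJ)/def2-SVP to ωB97M-V/def2-TZVP//B3LYP-D3(BJ)/def2-SVP the barrier, counted from the separated molecules, rises by 3.2 kcal/mol; both barriers are in electronic energy in the gas phase.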